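What could anyone know before a single energy existed? The forecaster had the structures, the bonds that change, the level, the medium and the question; it had no number of the calculation. What it could see is this: `Clc1ccc([CH:1]=[N+:3]=[N-:5])cc1.COC(OC)[C:7]#[CH:4]>>COC(OC)[C:7]1=[CH:4][N:5]=[N:3][C@H:1]1c1ccc(Cl)cc1`. The step drawn here, read from left to right, is a 1,3-dipolar cycloaddition of a diazo compound to an alkyne. Partner A is `[N-:5]=[N+:3]=[CH:1]c1ccc(Cl)cc1`, which bears C1, N3 and N5, and partner B is `[CH:4]#[C:7]C(OC)OC`, which bears C4 and C7. C1 carries the chlorophenyl group and C7 carries the dimethyl acetal group. C1-C7 and N5-C4 are the two bonds that form, and the drawn product has a five-membered ring made of C1, N3, N5, C4 and C7.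

From these structures alone, what should decide the two distances? The forecaster reasoned that the carbon end of the dipole would be the more nucleophilic terminus. It reasoned, probably mistakenly, that the acetal group would make C7 the more electrophilic alkyne carbon, a role that more likely falls to the terminal carbon, C4. The forecaster expected C1-C7 to be the shorter of the two forming bonds at the transition state. It judged that the groups on C1 and C7 would keep that carbon-carbon contact long rather than tight.

And where on the path should the transition state stand? The forecaster reasoned that a strongly exothermic cycloaddition should pass through a transition state with both new bonds still long. It concluded that the transition state should sit early.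

What of the height? The forecaster thought that conjugation of the chlorophenyl ring with C1 would stabilise the dipole and raise the barrier a little. It assumed that the binding within the complex of the two molecules would have to be overcome as well. It guessed one figure for the barrier and one for each forming bond.

Each of these claims needs its own test, and the geometry is the place to begin. The path has a single stage, and its saddle point has a single imaginary frequency of 446i cm-1. Which motions make up that mode? Of the stretching of the two forming bonds in the imaginary mode, C1-C7 makes up 56%.

How long are the forming contacts, then? The calculation sets a C1-C7 distance of 1.51 Å at the product end of the path beside a C1-C7 distance of 2.26 Å at the transition state. The forecast of 2.25 Å for C1-C7 is 0.01 Å shorter than the calculated value and counts as a hit. For the other new bond, the optimised structures carry an N5-C4 distance of 1.43 Å at the product end of the path and an N5-C4 distance of 2.25 Å at the transition state. The forecast of 2.50 Å for N5-C4 is 0.25 Å longer than the calculated value.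

Distances leave a question open, and answering it takes a second measure. For that measure, the charges are IAO charges and the bond orders are of Wiberg's kind, in the IAO basis, at B3LYP-D3(BJ)/def2-SVP. The bond order of C1-C7 at the transition state, 0.29, and that of N5-C4, 0.28, are about the same. The old frameworks need a look as well, and the computed structure has C1-N3 with a bond order of 1.26 at the transition state, C7-C4 with a bond order of 2.55 and N5-N3 with a bond order of 2.28. One common scale helps here: C1-C7 has made 29% of its change in bond order, and N5-C4 has made 26% of its change in bond order. On average the two forming bonds stand at 27% of their change in bond order. As to the position of the transition state on the path, the blind forecast that the transition state would be early holds: the transition state is early.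

Which partner gives up charge on the way there? Partner A has given up 0.10 e of charge at the transition state, and partner B has taken up 0.10 e of charge at the transition state. The frontier orbitals deserve a check too. The gap from the HOMO of partner B to the LUMO of partner A at B3LYP-D3(BJ)/def2-SVP, 5.6 eV, is smaller than the gap from the HOMO of partner A to the LUMO of partner B at B3LYP-D3(BJ)/def2-SVP, 6.4 eV.

What remains is the energy of the step. For every figure from here on, the level is ωB97M-V/def2-TZVP//B3LYP-D3(BJ)/def2-SVP in the gas phase, the energies are given in electronic energy and a barrier is counted from the complex of the two partners, unless something else is named. The two ends of the path are separated by a -49.5 kcal/mol reaction energy between the minima at the two ends of the path, in electronic energy at ωB97M-V/def2-TZVP//B3LYP-D3(BJ)/def2-SVP in the gas phase. How high is the climb, and how much does the figure depend on the method? Keeping the structures of the saddle point and of the minima on both sides as B3LYP-D3(BJ)/def2-SVP gave them, the barrier in electronic energy above the complex of the two partners in the gas phase is 18.8 kcal/mol at B3LYP-D3(BJ)/def2-SVP, 19.0 kcal/mol at B3LYP/6-31G(d), 20.2 kcal/mol at M06-2X/6-31G(d), 21.8 kcal/mol at ωB97X-D/6-311+G(d,p) and 20.8 kcal/mol at ωB97M-V/def2-TZVP. The blind forecast of 19.0 kcal/mol for the barrier in electronic energy above the complex of the two partners at ωB97M-V/def2-TZVP//B3LYP-D3(BJ)/def2-SVP in the gas phase lies 1.8 kcal/mol under the calculated value and counts as a hit.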